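`CC[C@H:7]1[O:8][C:6](=O)[C:5]1(C)C>>CC[CH:7]=[C:5](C)C.O=[C:6]=[O:8]`

`C[C:5]1(C)[C:6](=O)[O:8][C@@H:7]1c1ccoc1>>C[C:5](C)=[CH:7]c1ccoc1.O=[C:6]=[O:8]`

The two reactions drawn here belong to one class: read from left to right, each is a loss of carbon dioxide from a beta-lactone ([2+2] cycloreversion to an alkene).

The single change between the two structures is the group on C7: the ethyl member carries an ethyl group there, bonded through its methylene carbon, and the 3-furyl member carries a 3-furyl group. The 3-furyl group is a five-membered ring of four carbons and one oxygen. It is bonded to C7 through a ring carbon that has no bond to the ring oxygen. Each reactant is a lactone with a four-membered ring of three carbons and one oxygen. Around that ring run C5, which bears two methyl groups; C6, the carbonyl carbon; O8, the ring oxygen; and C7, which bears one hydrogen besides the varied group. In both reactions C5-C6 breaks and C7-O8 breaks; these bonds lie opposite each other in the ring. C5-C7 rises to a double bond, and O8-C6 rises to a double bond. The varied group sits directly on C7, an atom that loses a bond. The products are carbon dioxide, made of C6, O8 and the carbonyl oxygen, and an alkene whose double bond joins C5 to C7. That alkene keeps the two methyl groups on C5 and, on C7, the hydrogen and the varied group.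

Each structure is optimised at B3LYP-D3(BJ)/def2-SVP, and the harmonic frequencies are computed on it at the same level; all barriers here come from one level, B3LYP-D3(BJ)/def2-SVP, in the gas phase; either member's barrier starts from the reactant at its lowest located minimum; at 1.0 kcal/mol or less a gap counts as too close to call; to get the zero-point-corrected energy, the harmonic vibrations' zero-point energy is added to the electronic energy.

The ethyl member's barrier stands at 35.7 kcal/mol and the 3-furyl member's at 32.6 kcal/mol in electronic energy; the gap is 3.1 kcal/mol, and the lower barrier is the 3-furyl member's.

The barriers in the zero-point-corrected energy are 32.9 kcal/mol for the ethyl member and 30.5 kcal/mol for the 3-furyl member; the 3-furyl member's is the lower by 2.4 kcal/mol.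

With the change of the kind of energy the ethyl member's barrier moves by -2.8 kcal/mol and the 3-furyl member's by -2.1 kcal/mol; the gap between the two, counted as the 3-furyl member's barrier less the ethyl member's, changes from -3.1 kcal/mol to -2.4 kcal/mol, by 0.7 kcal/mol.

Over 196 counted pairs, made of 106 reactions of this class, 2.5 kcal/mol is the median size of a barrier's move and 0.2 kcal/mol that of a gap's; eight of ten gaps move by 0.3 kcal/mol or less; 151 of the pairs have a gap that is called in electronic energy: in the zero-point-corrected energy the order is kept in 145 of these, turned round in none and too close to call in 6; this pair is among those counted.

If a further pair of this class is in question, take the gap in electronic energy as the estimate of the gap in the zero-point-corrected energy, usually to within 0.3 kcal/mol; a barrier by itself moves by 2.5 kcal/mol in the median, at least twice as far as a gap (0.2 kcal/mol); these numbers are on the change of the kind of energy alone, not on how true the harmonic treatment is.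

This pair's own move of the gap, 0.7 kcal/mol, lies beyond the 0.3 kcal/mol that covers eight cases of ten; the order of the two holds, with the 3-furyl member the lower in electronic energy as in the zero-point-corrected energy.

How often such an estimate holds was counted on some computed cases of the class; for further cases it may hold less often.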